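Start with the groups you can read off the drawing: an ethyl group on one carbon, two amino groups on another, and a single nitrogen linking those two carbons. Here is the step: `[H]/N=[C:6](\[N:1]=[C:5](N)N)[CH2:9]C>>C[CH2:9][C:5](N)(N)[N:1]=[C:6]=N`. Its class: steps of two public data sets, computed anew, in which bonds between the same elements form, break and change their order in the same pattern.

What exactly is the reactant? C6 carries three neighbours: C9, the methylene carbon of the ethyl group; N1; and an imine nitrogen, joined by a double bond and bearing one hydrogen. N1 bears no hydrogen and links C6 to C5. C5 is joined to N1 by a double bond and carries the two amino groups. The drawing shows an open molecule, with no ring and no formal charge on any atom.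

Which bonds have to change? Look at where C9 stands on each side of the arrow. In the reactant it is bonded to C6, and in the product to C5, so the ethyl group has passed from one carbon to the other across N1. C9-C6 breaks and C9-C5 forms. And the bonds to N1? C6-N1 rises to a double bond, and C5-N1 drops to a single bond. Where is the ring in all this? At the transition state, the reacting atoms C9, C6, N1 and C5 form a ring of four atoms.

What is new in the product? C5 now bears the ethyl group as well as its two amino groups, and all four of its bonds are single. C6 has lost its carbon neighbour and stands between two nitrogens, with a double bond to each: a carbodiimide carrying one hydrogen on its terminal nitrogen.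

Gas phase, electronic energies, barriers from the minimum at the reactant end of the path; the geometries come from B3LYP-D3(BJ)/def2-SVP. The barrier of this step: 89.8 kcal/mol at M06-2X/def2-TZVP; 89.4 kcal/mol at ωB97M-V/def2-TZVP; the move, -0.4 kcal/mol. Over 135 steps of the class, computed alike, that change has a median of +0.7 kcal/mol; its middle eight tenths run from -1.7 kcal/mol to +2.5 kcal/mol: this step lies inside that span. For a next step of this class computed alike: add the class's median to the barrier at M06-2X/def2-TZVP and allow for 2.4 kcal/mol: in eight of ten or more of these steps the sum lay that near the barrier at ωB97M-V/def2-TZVP. For this step too the sum came within the allowance: 90.5 kcal/mol, 1.1 kcal/mol from its barrier at ωB97M-V/def2-TZVP; without the median added the miss is 0.4 kcal/mol; this step is itself among the 135 steps counted.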